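`Cl[C:1]#[N+:4][O-:7].CO/[CH:9]=[CH:6]/[N+](=O)[O-]`

Five atoms make up the ring in which the bonds change: C1, N4 and O7 of the one molecule, C6 and C9 of the other. The three-atom part belongs to chloronitrile oxide, `Cl[C:1]#[N+:4][O-:7]`. In this chain, C1 carries a chlorine atom and is joined by a triple bond to N4, which bears a formal positive charge; N4 is joined by a single bond to O7, which bears a formal negative charge. The two-atom part belongs to the alkene `CO/[CH:9]=[CH:6]/[N+](=O)[O-]`, whose double bond joins C9 and C6, each with one hydrogen. C9 bears a methoxy group, attached through its oxygen, and C6 bears a nitro group, attached through its nitrogen. As drawn, these two groups stand on opposite sides of the double bond, the (E) arrangement. No other substituent stands on the five atoms.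

The two molecules join at both ends of the chain: C1-C6 forms and O7-C9 forms. In the same step, C1-N4 drops to a double bond and C6-C9 drops to a single bond. The product is `CO[C@@H:9]1[O:7][N:4]=[C:1](Cl)[C@H:6]1[N+](=O)[O-]`, an isoxazoline. Its five-membered ring contains one oxygen, one nitrogen and three carbon atoms, and its one ring double bond lies between carbon and nitrogen. The chlorine atom stays on C1, the doubly bonded ring carbon. The nitro group stays on C6, a saturated ring carbon with one hydrogen, which stands between C1 and C9. The methoxy group stays on C9, which carries O7, the methoxy oxygen and one hydrogen. Both C6 and C9 are drawn as stereocentres. The formal charges on N4 and O7 are gone in the product, and the nitro group keeps its own pair.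

A card of this reaction's class is counted over 40 reactions that we have computed ourselves, each with a path that joins its two ends; each is, as drawn, a 1,3-dipolar cycloaddition of a nitrile oxide to an alkene; all of them pair a nitrile oxide with an (E)-1,2-disubstituted alkene, come from parent structures in which the group on the nitrile oxide's carbon and the (E) group on the beta carbon of the nitroalkene are varied, and have 10 to 12 non-hydrogen atoms in all. A barrier counts from the separated molecules; all energies are electronic, at ωB97M-V/def2-TZVP//B3LYP-D3(BJ)/def2-SVP in the gas phase. The card's barriers have a median of 12.3 kcal/mol; eight of ten lie between 8.7 kcal/mol and 15.9 kcal/mol. How far such an estimate carries, the members show: left out in turn and given the median of the others, they are missed by 3.2 kcal/mol on the mean; for 22% of them the estimate lies within two kcal/mol. For this reaction the estimate, the median of the other members, is 12.8 kcal/mol. Computed for this reaction itself, the barrier is 8.4 kcal/mol. Against the card's middle eight tenths this barrier lies under the span's lower end. At 4.4 kcal/mol too high, the estimate's miss is larger than the card's mean error of 3.2 kcal/mol. At the saddle point, C1-C6 measures 2.09 Å to 2.25 Å in eight of ten of the card's reactions, 2.19 Å by the card's estimate and 2.25 Å in the calculation; O7-C9 measures 2.24 Å to 2.38 Å in eight of ten of the card's reactions, 2.31 Å by the card's estimate and 2.39 Å in the calculation. The saddle point is early, judged by how far the bond changes have come.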